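`C[c:5]1[cH:3][cH:9]c(=O)o[cH:1]1.CS[C:6]#[C:7]C>>CS[C:6]1=[C:7](C)[C@H:1]2OC(=O)[C@@H:9]1[CH:3]=[C:5]2C`

`O=c1o[cH:1][c:5](C(F)(F)F)[cH:3][cH:9]1.CS[C:6]#[C:7]C>>CS[C:6]1=[C:7](C)[C@H:1]2OC(=O)[C@@H:9]1[CH:3]=[C:5]2C(F)(F)F`

As drawn, from left to right, either reaction is a Diels-Alder reaction of a 2-pyrone with an alkyne.

One swap separates the two reactions: the group on C5 is a methyl group in the methyl member and a trifluoromethyl group in the trifluoromethyl member. Nothing else differs. The pyrone in each is a six-membered ring holding one ring oxygen and a carbonyl carbon bonded to that oxygen. Going round from the carbonyl carbon, the ring runs C9, C3, C5, C1, and C1 is bonded to the ring oxygen. The diene is the stretch from C9 to C1, drawn with double bonds at C9-C3 and C5-C1. The partner in both members is one alkyne: C6 bears a methylthio group, C7 a methyl group, and C6-C7 is the triple bond.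

Two bonds form, C9-C6 and C1-C7, and no bond breaks. C9-C3 drops to a single bond, C5-C1 drops to a single bond, and C3-C5 rises to a double bond. In the product C6-C7 is a double bond.

The changed group sits on C5, an atom that forms no new bond. C5 is directly bonded to C1, one of the bond-forming atoms, and C3 lies between C5 and C9.

Each product is a bicyclic lactone with C1 and C9 as bridgeheads. The bridges are C3-C5, C6-C7, and the ring oxygen with the carbonyl carbon.

The kind of energy and the medium stay the same throughout: electronic energy, in the gas phase; one set of geometries, from B3LYP-D3(BJ)/def2-SVP, serves both levels; gaps of 1.0 kcal/mol or less are left uncalled; either member's barrier starts from the separated molecules. At B3LYP-D3(BJ)/def2-SVP the barrier is 19.1 kcal/mol for the methyl member and 12.5 kcal/mol for the trifluoromethyl member: the two lie 6.6 kcal/mol apart, and the trifluoromethyl member has the lower barrier. At B3LYP-D3(BJ)/def2-TZVP, the methyl member has a barrier of 22.4 kcal/mol and the trifluoromethyl member one of 16.0 kcal/mol: the trifluoromethyl member has the lower barrier, by 6.4 kcal/mol. Between B3LYP-D3(BJ)/def2-SVP and B3LYP-D3(BJ)/def2-TZVP the two barriers move by +3.3 kcal/mol (the methyl member) and +3.5 kcal/mol (the trifluoromethyl member); the gap between the two, counted as the trifluoromethyl member's barrier less the methyl member's, changes from -6.6 kcal/mol to -6.4 kcal/mol, by 0.2 kcal/mol. For the 533 pairs counted in this class, which 315 reactions make up, 3.7 kcal/mol is the median size of a barrier's move and 0.5 kcal/mol that of a gap's; eight of ten gaps move by 1.0 kcal/mol or less; of the 344 pairs whose gap is called at B3LYP-D3(BJ)/def2-SVP, the order at B3LYP-D3(BJ)/def2-TZVP is the same in 296, the reverse in none and too close to call in 48; this pair is one of those counted. Should a further pair of this class come up, the gap at B3LYP-D3(BJ)/def2-TZVP is usually found within 1.0 kcal/mol of the gap at B3LYP-D3(BJ)/def2-SVP; a single barrier is another matter: its median move, 3.7 kcal/mol, is at least twice the gap's, 0.5 kcal/mol; how true either level is lies outside these numbers. The gap of this pair moves by 0.2 kcal/mol, which lies within the 1.0 kcal/mol that covers eight cases of ten; the pair's order holds: the trifluoromethyl member has the lower barrier at B3LYP-D3(BJ)/def2-SVP and at B3LYP-D3(BJ)/def2-TZVP.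

How often such an estimate holds was counted on some computed cases of the class; for further cases it may hold less often.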